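`c1c[c:10]2[c:1]([cH:9][cH:3]1)[CH2:2][C@H:11]2C1CC1`

Notes on one ring opening, four groups. All four reactants carry a four-membered ring fused to a benzene ring, made up of C1, C2, C11 and C10. C1 and C10 are the fusion carbons. C2 is a bare methylene joined to C1, and C11 is joined to C10 and bears the group that varies. The cyclopropyl member shows the step: `c1c[c:10]2[c:1]([cH:9][cH:3]1)[CH2:2][C@H:11]2C1CC1>>c1c/[c:10](=[CH:11]\C2CC2)[c:1](=[CH2:2])[cH:9][cH:3]1`. The 4-pyridyl member starts from `c1ccc2c(c1)C[C@@H]2c1ccncc1`, the cyclobutyl member from `c1ccc2c(c1)C[C@H]2C1CCC1` and the oxazol-2-yl member from `c1ccc2c(c1)C[C@H]2c1ncco1`.

In every member C2-C11 breaks, C2-C1 rises to a double bond, C10-C11 rises to a double bond and C10-C1 drops to a single bond. The six-membered ring ends up carrying two exocyclic double bonds, one to C2 and one to C11.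

The varied group stands directly on C11, at one end of the breaking bond. The four groups fall into two pairs as drawn. Two are saturated all-carbon rings, the three-membered cyclopropyl and the four-membered cyclobutyl, each attached through a ring carbon. The other two are heteroaromatic rings: the 4-pyridyl group is a six-membered ring with its nitrogen opposite the point of attachment, and the oxazol-2-yl group is a five-membered ring attached at the carbon between nitrogen and oxygen.

The forecaster reasoned that C11 would lie partway between a saturated and a trigonal carbon at the transition state, and that any group able to delocalize that developing character should bring the barrier down. The forecaster judged that a flat conjugating ring would be the most effective help to such a carbon. It reasoned that the 4-pyridyl ring would behave like a phenyl ring with its nitrogen well placed along the long axis and would give the lowest barrier. The forecaster expected that the oxazol-2-yl ring would come just above it, with a smaller pi system and with lone pairs that might repel the developing electron density. The forecaster thought that the bent bonds of the cyclopropyl group would still overlap with the developing p orbital, and that this group would come third. The forecaster argued that the cyclobutyl group would act as a branched alkyl group with only weak overlap and would give the highest barrier.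

Time for energies. What follows is electronic energy at ωB97M-V/def2-TZVP on geometries from B3LYP-D3(BJ)/def2-SVP in the gas phase wherever nothing else is named, with each barrier counted from the reactant at its lowest located minimum. On the order of the four barriers, the blind forecast that the barriers would rise in the order the 4-pyridyl member, the oxazol-2-yl member, the cyclopropyl member and the cyclobutyl member holds as far as the calculation tells them apart: in rising order of the barrier in electronic energy above the reactant at its lowest located minimum at ωB97M-V/def2-TZVP//B3LYP-D3(BJ)/def2-SVP in the gas phase: the 4-pyridyl member, 40.7 kcal/mol, and the oxazol-2-yl member, 40.9 kcal/mol, about the same; the cyclopropyl member, 42.8 kcal/mol; the cyclobutyl member, 44.9 kcal/mol. Those four span a range of 4.2 kcal/mol between the lowest and the highest value of the barrier in electronic energy above the reactant at its lowest located minimum at ωB97M-V/def2-TZVP//B3LYP-D3(BJ)/def2-SVP in the gas phase in the series. Next to it stands a range of 7.1 kcal/mol between the lowest and the highest value of the barrier in electronic energy above the reactant at its lowest located minimum at B3LYP-D3(BJ)/def2-SVP in the gas phase in the series.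

Now the transition states themselves, for which charges are IAO charges and bond orders are Wiberg bond orders in the IAO basis, at B3LYP-D3(BJ)/def2-SVP. The transition state is central in all four members. C2-C11 has covered 48% of the way to its product bond order at the transition state of the cyclopropyl member, and C2-C11 has covered 51% of the way to its product bond order at the transition state of the 4-pyridyl member. C2-C11 has covered 47% of the way to its product bond order at the transition state of the cyclobutyl member, and C2-C11 has covered 51% of the way to its product bond order at the transition state of the oxazol-2-yl member. The optimised structures have C2-C11 at 2.29 Å at the transition state of the cyclopropyl member and C2-C11 at 2.30 Å at the transition state of the 4-pyridyl member. The other two have C2-C11 at 2.30 Å at the transition state of the cyclobutyl member and C2-C11 at 2.28 Å at the transition state of the oxazol-2-yl member.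

Now C2, the methylene at the other end of the breaking bond. The calculation places -0.32 e on C2 at the transition state of the cyclopropyl member and -0.28 e on C2 at the transition state of the 4-pyridyl member. The remaining pair carries -0.30 e on C2 at the transition state of the cyclobutyl member and -0.27 e on C2 at the transition state of the oxazol-2-yl member. Does the charge on C2 at the transition state go along with the barrier here?

Among the four members, in every pair that differs in both, the lower barrier in electronic energy above the reactant at its lowest located minimum at ωB97M-V/def2-TZVP//B3LYP-D3(BJ)/def2-SVP in the gas phase goes with the less negative charge on C2 at the transition state; in two further pairs the barrier differs though that charge does not.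

Now the reaction energies. To begin, there is a reaction energy for the cyclopropyl member of 17.5 kcal/mol in electronic energy between the separate, relaxed molecules of the two sides at ωB97M-V/def2-TZVP//B3LYP-D3(BJ)/def2-SVP in the gas phase. Beside it stands a reaction energy for the 4-pyridyl member of 18.0 kcal/mol in electronic energy between the separate, relaxed molecules of the two sides at ωB97M-V/def2-TZVP//B3LYP-D3(BJ)/def2-SVP in the gas phase. Then comes a reaction energy for the cyclobutyl member of 18.7 kcal/mol in electronic energy between the separate, relaxed molecules of the two sides at ωB97M-V/def2-TZVP//B3LYP-D3(BJ)/def2-SVP in the gas phase. The calculation also has a reaction energy for the oxazol-2-yl member of 15.2 kcal/mol in electronic energy between the separate, relaxed molecules of the two sides at ωB97M-V/def2-TZVP//B3LYP-D3(BJ)/def2-SVP in the gas phase. Does the reaction energy go along with the barrier here?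

Among the four members, in every pair that differs in both, the lower barrier in electronic energy above the reactant at its lowest located minimum at ωB97M-V/def2-TZVP//B3LYP-D3(BJ)/def2-SVP in the gas phase goes with the lower reaction energy between the separate, relaxed molecules of the two sides; in two further pairs the barrier differs though the reaction energy does not.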